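The bonds that have to be made and broken are read from the labelled reaction `C[C:3](C)=[O+:6][O-:2].FC(F)(F)c1cccc(C[OH:7])c1>>C[C:3](C)([O:6][OH:2])[O:7]Cc1cccc(C(F)(F)F)c1`. The step drawn here, read from left to right, is an addition of the O-H bond of a single water or alcohol molecule across a carbonyl oxide, computed in the gas phase. Two molecules stand on the left. The carbonyl oxide `C[C:3](C)=[O+:6][O-:2]` has C3 carrying two methyl groups and doubly bonded to O6; O6 bears a formal positive charge and is singly bonded to O2, a terminal oxygen with a formal negative charge. The alcohol `[OH:7]Cc1cccc(C(F)(F)F)c1` is a benzene ring with two substituents in a meta relationship: a trifluoromethyl group and a methylene carbon that carries the hydroxyl group, whose oxygen is O7 and whose hydrogen is H7. One molecule stands on the right, `C[C:3](C)([O:6][OH:2])[O:7]Cc1cccc(C(F)(F)F)c1`, and it holds the atoms of both reactants. Two bonds are new on this side. C3-O7 forms, joining the alcohol oxygen to the carbon of the carbonyl oxide, and O2-H7 forms at the terminal oxygen. One bond is lost: O7-H7 breaks, and H7 passes from O7 to O2. C3-O6 drops to a single bond, and the formal charges on O6 and O2 are gone from the drawing. In the product, C3 carries four substituents: the two methyl groups, O6 and O7. O7 links C3 to the methylene carbon as an ether oxygen. O2 ends a hydroperoxide group that is attached to C3 through O6. Both levels are run on one set of geometries, from B3LYP-D3(BJ)/def2-SVP; electronic energies in the gas phase are used throughout; by reaction energy is meant the difference between the separate, relaxed molecules of the two sides. This step's reaction energy is -44.6 kcal/mol at M06-2X/def2-TZVP and -43.8 kcal/mol at ωB97M-V/def2-TZVP: a shift of +0.8 kcal/mol. Over 95 counted steps of this class, the shift has a median of +1.6 kcal/mol, eight of ten from +0.5 kcal/mol to +2.2 kcal/mol; this step, one of those counted, lies inside that span. On a further step of the class, the class's rule gives that step's reaction energy at ωB97M-V/def2-TZVP as the one at M06-2X/def2-TZVP plus 1.6 kcal/mol, usually to within 1.1 kcal/mol, that span's farthest reach from its median; the margin tells how well the one level can stand in for the other in this class, not how accurate either is. Worked on this step, -44.6 kcal/mol plus 1.6 kcal/mol makes -43.0 kcal/mol; the calculation at ωB97M-V/def2-TZVP has -43.8 kcal/mol; the difference, 0.8 kcal/mol, is inside the margin.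

How often such an estimate holds was counted on some computed cases of the class; for further cases it may hold less often.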